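`CC[N:8]=[N+:3]=[N-:6].CC(=O)OCC[C:7]#[CH:1]`

Two bonds have to form: N8-C7 and N6-C1. No bond breaks. I write out the acetoxymethyl member: `CC[N:8]=[N+:3]=[N-:6].CC(=O)OCC[C:7]#[CH:1]>>CC[n:8]1[n:3][n:6][cH:1][c:7]1CCOC(C)=O`. N8 carries the ethyl group, N3 is the central nitrogen, N6 is the terminal nitrogen, and C1 carries the hydrogen of the alkyne. The drawn product `CCn1nncc1CCOC(C)=O` holds a five-membered ring.

Now the ethoxycarbonyl member: `CC[N:8]=[N+:3]=[N-:6].CCOC(=O)C[C:7]#[CH:1]>>CCOC(=O)C[c:7]1[n:8](CC)[n:3][n:6][cH:1]1`. The ethyl compound `CCN=[N+]=[N-]` stays as it is. What differs is the alkyne, `[CH:1]#[C:7]CCOC(C)=O` against `[CH:1]#[C:7]CC(=O)OCC`. In the acetoxymethyl member, C7 bears a chain of two methylene groups ending in the oxygen of the acetate. In the ethoxycarbonyl member, C7 bears one methylene group and then the ester carbonyl. So the change stands on the methylene group next to C7, an atom that gains a bond. C1 keeps its hydrogen in both.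

I have my questions. What does this change do to the barrier? How long is N8-C7, the new bond at the carbon nearer the change? How long is N6-C1, the new bond at the other alkyne carbon? Do the charges on the reacting atoms differ between the members?

I take the barrier now. Read every energy as electronic energy at ωB97M-V/def2-TZVP on geometries from B3LYP-D3(BJ)/def2-SVP in the gas phase unless the sentence names something else, and every barrier as measured from the separated molecules. Going from the acetoxymethyl member to the ethoxycarbonyl member lowers the barrier in electronic energy above the separated molecules at ωB97M-V/def2-TZVP//B3LYP-D3(BJ)/def2-SVP in the gas phase by 2.1 kcal/mol, from 19.1 kcal/mol to 17.0 kcal/mol.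

On to the two transition states. The bond orders are of Wiberg's kind, in the IAO basis and the charges are IAO charges, at B3LYP-D3(BJ)/def2-SVP. I begin at C7, with N8-C7, and I set it beside N6-C1 in each member. N8-C7 at the transition state of the acetoxymethyl member, 2.24 Å, is longer than N6-C1, 2.10 Å. N6-C1 at the transition state of the ethoxycarbonyl member, 2.11 Å, is shorter than N8-C7, 2.23 Å.

How far has each bond come? At the transition state of the acetoxymethyl member, N6-C1 and N8-C7 are about equally far along. At the transition state of the ethoxycarbonyl member, N6-C1 and N8-C7 are about equally far along.

Now I lay the members side by side. The two members are about the same in the N8-C7 distance, the N6-C1 distance, the charge on N8, the charge on N6, the charge on C7 and the charge on C1, all at the transition state.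

Where on the path does this saddle point sit? The transition state is early in both members.

Where does the step end? I look at the two ring products. The reaction energy in electronic energy between the separate, relaxed molecules of the two sides at ωB97M-V/def2-TZVP//B3LYP-D3(BJ)/def2-SVP in the gas phase for the acetoxymethyl member, -76.9 kcal/mol, and that for the ethoxycarbonyl member, -77.7 kcal/mol, are about the same.

One check remains: the barrier from the method that made the geometries. The barrier in electronic energy above the separated molecules at B3LYP-D3(BJ)/def2-SVP in the gas phase for the ethoxycarbonyl member, 10.3 kcal/mol, is lower than that for the acetoxymethyl member, 12.0 kcal/mol.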